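`O=[c:7]1[o:8][n:1][c:3](-[c:5]2ccc(-c3ccccc3)o2)[o:4]1`

A: Start with the ring of the reactant. It has five atoms, C7, O8, N1, C3 and O4, so two ring oxygens, one ring nitrogen and two ring carbons. C7 stands between O4 and O8 and carries a carbonyl oxygen outside the ring. C3 is double-bonded to the ring nitrogen and bears the one substituent, a furan joined through its carbon C5. C5 is next to the furan oxygen, and the other carbon next to that oxygen carries a phenyl group.

B: So the ring has two single bonds to oxygen at C7 and one weak point to look at on each side of O8? Show me what the reaction does with them.

A: The reaction as drawn is `O=[c:7]1[o:8][n:1][c:3](-[c:5]2ccc(-c3ccccc3)o2)[o:4]1>>O=[C:7]=[O:8].c1ccc(-c2cc[c:5]([N:1]=[C:3]=[O:4])o2)cc1`. On the right the ring is gone, and two molecules stand there in place of one.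

B: Take them one at a time. Where does C7 end up?

A: In carbon dioxide, with O8 and its carbonyl oxygen. To get there, C7-O4 breaks and N1-O8 breaks. In that small molecule O8-C7 rises to a double bond.

B: Then what remains of the ring is N1, C3 and O4, in a chain. What has changed in it?

A: C3-O4 rises to a double bond, and the double bond between the nitrogen and its carbon is kept, so the chain is now an isocyanate. Now look at what holds the furan. On the left C5 is bonded to C3, and on the right C5 is bonded to N1. So C5-C3 breaks and C5-N1 forms.

B: The furan carbon changes its partner, then. Does anything happen at the phenyl group or inside the furan ring?

A: Nothing as drawn: the bonds there are the same on both sides. The count is one bond that forms, three that break and two that rise to double bonds.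

B: All of that in one step. How high does the calculation put it?

A: No structure was relaxed in a solvent: each number there rests on single points at the gas-phase geometries and is set against the gas phase; energies are electronic, at B3LYP-D3(BJ)/def2-SVP, the barrier counted from the minimum at the reactant end of the path; 0.5 kcal/mol or less counts as about the same. The calculation gives this step a barrier of 38.9 kcal/mol in the gas phase.

B: In the conductor-like model acetonitrile lowers the barrier by 1.5 kcal/mol and toluene lowers it by 0.7 kcal/mol.

A: In SMD acetonitrile lowers the barrier by 1.7 kcal/mol and toluene lowers it by 0.9 kcal/mol.

B: Which of the two continuum models is used, the conductor-like one or SMD, moves the barrier by no more than 0.5 kcal/mol for either solvent.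

A: By charge is meant the IAO charge. As drawn, the labelled atoms are the ring atoms C7, O8, N1, C3 and O4 and the furan carbon C5, and at them C5-N1 forms, C5-C3 breaks, N1-O8 breaks, C7-O4 breaks, C3-O4 rises to a double bond and O8-C7 rises to a double bond.

B: Signs aside, the labelled atoms bear 0.41 e more charge at the transition state than at the reactant end of the path. Of every 100 steps computed alike whose labelled atoms bear over 0.10 e more charge, signs aside, at the transition state, acetonitrile in the conductor-like model lowers the barrier in 62, leaves it about the same in 21 and raises it in 17: this step is one of the 62 with the lower barrier; in SMD acetonitrile lowers this step's barrier.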